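`O=[C:5]=[C:7](Cl)Cl.CC(C)C[C:8]#[C:1]C(F)(F)F`

Two chlorine atoms sit on C7 of the ketene `O=[C:5]=[C:7](Cl)Cl`, and its neighbour C5 carries the oxygen atom. In the alkyne `CC(C)C[C:8]#[C:1]C(F)(F)F`, a trifluoromethyl group sits on C1, and an isobutyl group is attached to C8 through its methylene carbon. The product as drawn is `CC(C)C[C:8]1=[C:1](C(F)(F)F)[C:7](Cl)(Cl)[C:5]1=O`. The step drawn here, read from left to right, is a [2+2] cycloaddition of a ketene with an alkyne to a cyclobutenone.

Two bonds form between the two molecules, C7-C1 and C5-C8. The first of these joins the carbon bearing the two chlorine atoms to the alkyne carbon bearing the trifluoromethyl group. The second joins the carbon bearing the oxygen atom to the alkyne carbon bearing the isobutyl group. The two ends of the alkyne carry different groups, and the drawn product is the one regioisomer with this pairing of atoms. C7-C5, a double bond in the ketene, drops to a single bond. C8-C1, a triple bond in the alkyne, drops to a double bond. The product contains a four-membered carbocycle. In it, C7 has four single bonds, to its two chlorine atoms, C1 and C5. C5 is a ketone carbon flanked by C7 and C8. C1 and C8 are the two alkene carbons, and the trifluoromethyl group on C1 stands next to the dichlorinated carbon, while the isobutyl group on C8 stands next to the ketone carbon.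

The structures are the gas-phase ones throughout, and a solvent model is laid on them in single-point calculations; the barriers told here are electronic energies, all at B3LYP-D3(BJ)/def2-SVP; each barrier stands above the separated molecules. The barrier of this step is 14.8 kcal/mol in the gas phase, 13.2 kcal/mol in a conductor-like polarizable continuum model of acetonitrile, and the shift is -1.6 kcal/mol. With 99 steps of this class counted, a median shift of -1.7 kcal/mol is found, and a span of -3.1 kcal/mol to -0.4 kcal/mol for eight of ten; this step belongs to those counted and lies within that span. As for a further step of this class, its barrier in the gas phase less 1.7 kcal/mol stands for the one in the conductor-like model of acetonitrile; the margin that goes with the estimate is 1.4 kcal/mol, the farthest that the span runs from its median; such a margin leaves the continuum model's own error aside; the margin of this class is larger than half of its median shift (1.4 kcal/mol against 1.7 kcal/mol): in eight of ten counted steps the barrier shifts the same way, by -3.1 kcal/mol at one end and -0.4 kcal/mol at the other, so the class gives the direction and not the size. Worked through for this step, 14.8 kcal/mol less 1.7 kcal/mol equals 13.1 kcal/mol; the calculation in the conductor-like model of acetonitrile gives 13.2 kcal/mol, so that 0.1 kcal/mol lies between the two, inside the margin; with nothing taken off the gap would be 1.6 kcal/mol.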